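`C[C:7]1=[N+:9]([O-:2])CCC1.CCOC[C:5]#[CH:3]`

Take five atoms and keep your eye on them: C7, N9 and O2 of one molecule, C3 and C5 of the other. These make up the ring of atoms in which the bonds change, and here is the reaction as drawn: `C[C:7]1=[N+:9]([O-:2])CCC1.CCOC[C:5]#[CH:3]>>CCOC[C:5]1=[CH:3][O:2][N:9]2CCC[C@:7]21C`. As drawn, from left to right, this step is a 1,3-dipolar cycloaddition of a nitrone to an alkyne.

Let us read the left side together. In the first molecule C7 carries a methyl group and a double bond to N9. N9 bears the positive charge, and O2, bonded to N9, bears the negative one. A chain of methylene groups links N9 back to C7 and closes the ring of that molecule. In the second molecule C5 and C3 share a triple bond; C3 carries a hydrogen, and C5 carries the ethoxymethyl group.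

Now the right side. Two bonds form, C7-C5 and O2-C3, and they close the new ring. C7-N9 drops to a single bond, and C5-C3 is drawn there as a double bond. C7 is now bonded to the methyl group, N9, C5 and a ring methylene group.

That much you can read from the drawing; what it leaves open is the path, so let us fix our terms. The level is B3LYP-D3(BJ)/def2-SVP in the gas phase, the energies are given in electronic energy and a barrier is counted from the complex of the two partners, unless something else is named. Also, the bond orders are of Wiberg's kind, in the IAO basis and the charges are IAO charges.

Look at the pair C7 and C5, and at the pair O2 and C3. Once 3% of the stretch of the path in which the bonds change lies behind, the electronic energy at B3LYP-D3(BJ)/def2-SVP in the gas phase has come to 10.4 kcal/mol above the complex of the two partners; C7-C5 measures 2.67 Å (bond order 0.05), O2-C3 measures 2.44 Å (0.08).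

Where on the path does the transition state lie? 41% of the stretch of the path in which the bonds change lies before the transition state. In the calculation, that saddle point has an 18.9 kcal/mol barrier in electronic energy above the complex of the two partners at B3LYP-D3(BJ)/def2-SVP in the gas phase. Beside it stands a 21.3 kcal/mol barrier in electronic energy above the complex of the two partners at ωB97M-V/def2-TZVP//B3LYP-D3(BJ)/def2-SVP in the gas phase.

How far have the bond changes come there? Judged by how far the bond changes have come at the transition state, 32% on average (under 40% early, over 60% late), the transition state is early; the per cent of the stretch says where it lies on the way, which is another measure.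

And do C7-C5 and O2-C3 change together or one after the other? Along the path O2-C3 and C7-C5 change together. Along the path the bonds change in one stage.

Which of the two has come further at the transition state? O2-C3 and C7-C5 are about equally far along at the transition state.

And where on the stretch does each reach the middle of its change? C7-C5 has made half of its change by 54% of the stretch of the path in which the bonds change, and O2-C3 has made half of its change by 54% of that stretch.

Stay with C7-C5 and O2-C3 and move on along the path. Once 77% of the stretch of the path in which the bonds change lies behind, the electronic energy at B3LYP-D3(BJ)/def2-SVP in the gas phase has come to 4.4 kcal/mol below the complex of the two partners; C7-C5 measures 1.83 Å (bond order 0.78), O2-C3 measures 1.59 Å (0.86).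

The path goes on beyond the point at 77% of that stretch: the energy there is still 32.2 kcal/mol above the minimum at the product end of the path. The calculation gives a reaction energy that comes to -36.6 kcal/mol in electronic energy between the minima at the two ends of the path at B3LYP-D3(BJ)/def2-SVP in the gas phase.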